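Before any number is trusted, what do the structures themselves say? In `C/[CH:4]=[N+:1](\[O-:6])[CH:3](C)C` the nitrogen N1 carries a formal positive charge and the oxygen O6 a formal negative one. N1 is drawn with a double bond to C4, which bears a methyl group and a hydrogen, and with a single bond to C3, the central carbon of an isopropyl group. In `C[CH:4]([N:1]=[O:6])[CH:3](C)C` that isopropyl carbon sits on C4, and N1 keeps only C4 and O6 as neighbours.

Which bonds must change to get from one drawing to the other? C4-C3 forms. C3-N1 breaks. C4-N1 drops to a single bond and N1-O6 rises to a double bond, and the formal charges vanish. The isopropyl group therefore moves from nitrogen to the neighbouring carbon. At the saddle point C3, N1 and C4 make up a three-membered ring of reacting atoms, while N1-O6 lies outside it.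

What has to be fixed before an energy means anything? The level, the medium, the kind of energy and the zero must be named. For this text, what follows is electronic energy at B3LYP-D3(BJ)/def2-SVP in the gas phase wherever nothing else is named, with each barrier counted from the minimum at the reactant end of the path. The saddle point and the minima on both sides were optimised there, and every other level is a single point on those structures.

How high is the barrier for this shift of a carbon group, and how firmly does the number depend on the level chosen? The sceptic asks for the shift before the values. For the step from the geometry's own level to the other functional with its own basis set, the calculation finds that in electronic energy in the gas phase, the change from B3LYP-D3(BJ)/def2-SVP to M06-2X/def2-TZVP//B3LYP-D3(BJ)/def2-SVP raises the barrier, counted from the minimum at the reactant end of the path, by 2.8 kcal/mol.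

And the barriers themselves, level by level? Computed for this one saddle point, with the saddle point and the minima on both sides kept as optimised at B3LYP-D3(BJ)/def2-SVP, the barrier in electronic energy above the minimum at the reactant end of the path in the gas phase comes to 57.2 kcal/mol at B3LYP-D3(BJ)/def2-SVP, 58.2 kcal/mol at B3LYP/def2-SVP and 59.9 kcal/mol at M06-2X/def2-TZVP.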